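`C[C:8](=[CH2:4])[CH2:3][B-:2](F)(F)[N+:5](C)=[CH2:1]>>C[C:8]([CH2:4][CH2:1][N:5](C)[B:2](F)F)=[CH2:3]`

`C[N+:5]([B-:2](F)(F)[CH2:3][C:8](c1cccc(C#N)c1)=[CH2:4])=[CH2:1]>>C[N:5]([B:2](F)F)[CH2:1][CH2:4][C:8](c1cccc(C#N)c1)=[CH2:3]`

Each of the two reactions drawn here, read from left to right, is a transfer of the allyl group from boron to the imine carbon within the adduct of an allylborane with an imine, over a ring of six, giving an aminoborane.

The single change between the two structures is the group on C8: a methyl group in the methyl member, and in the 3-cyanophenyl member a benzene ring bonded to C8 through one ring carbon, with the cyano group meta to that attachment. In each reactant, the boron atom B2 bears two fluorines and is bonded to the methylene carbon C3 and to N5. N5 also carries a methyl group and is double-bonded to the methylene carbon C1. The formal positive charge stands on N5 and the formal negative charge on B2. C3 is bonded to C8, and C8 is double-bonded to the terminal methylene carbon C4. In both members, C4-C1 forms and C3-B2 breaks, while C8-C3 rises to a double bond, C4-C8 drops to a single bond and N5-C1 drops to a single bond. The ring runs through C1, N5, B2, C3, C8 and C4. C8 stands between C4, an end of the new bond, and C3, an end of the broken bond, so the varied group sits next to both; no bond forms or breaks at C8 itself. In each product, N5 is bonded to B2, its methyl group and C1, and neither N5 nor B2 carries a formal charge. C1 is joined through C4 to C8, which bears C3 as a terminal methylene.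

The barriers are given in electronic energy, in the gas phase; a gap is called only where it is larger than 1.0 kcal/mol; no structure is optimised anew for either level: the geometries are those of B3LYP-D3(BJ)/def2-SVP; for either member a barrier is the height above the reactant at its lowest located minimum. The members are compared by their boat transition states, and the chair ones are left out.

At M06-2X/def2-TZVP, the methyl member has a barrier of 15.0 kcal/mol and the 3-cyanophenyl member one of 17.2 kcal/mol: the two lie 2.2 kcal/mol apart, and the methyl member has the lower barrier.

For the methyl member the barrier at ωB97M-V/def2-TZVP is 16.0 kcal/mol, for the 3-cyanophenyl member it is 18.0 kcal/mol; the methyl member's is the lower by 2.0 kcal/mol.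

With the change of level the methyl member's barrier moves by +1.0 kcal/mol and the 3-cyanophenyl member's by +0.8 kcal/mol: the gap (the 3-cyanophenyl member's barrier less the methyl member's) goes from +2.2 kcal/mol to +2.0 kcal/mol and so moves by 0.2 kcal/mol.

Over 101 counted pairs, made of 97 reactions of this class, a barrier's move has a median size of 0.9 kcal/mol, a gap's move one of 0.2 kcal/mol, and eight of ten gaps move by no more than 0.4 kcal/mol; where the gap is called at M06-2X/def2-TZVP, in 78 pairs, the order holds at ωB97M-V/def2-TZVP in 76, turns in none and is too close to call in 2; this pair is among those counted.

With a further pair of the class in view, the gap at ωB97M-V/def2-TZVP is usually found within 0.4 kcal/mol of the gap at M06-2X/def2-TZVP; against a gap's 0.2 kcal/mol, a barrier's own median move is 0.9 kcal/mol: twice as much or more; these numbers are on the change of level alone, not on how true either level is.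

Here the gap moves by 0.2 kcal/mol, which is within the allowance of 0.4 kcal/mol; the methyl member has the lower barrier at M06-2X/def2-TZVP and at ωB97M-V/def2-TZVP alike: the order holds.

How often such an estimate holds was counted on some computed cases of the class; for further cases it may hold less often.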